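Which bonds have to be made and broken in `COC[C:9]([N-:2][N+:1]#[C:6]C)=[O:3]>>COC[c:9]1[n:2][n:1][c:6](C)[o:3]1`, and how high is the barrier of this step?

The step drawn here, read from left to right, is a ring closure of an N-acyl nitrile imine to a 1,3,4-oxadiazole. The one bond that has to be made is C6-O3, and no drawn bond has to be broken outright. In the same step C9-O3 drops to a single bond, N2-C9 rises to a double bond, and C6-N1 drops from a triple to a double bond. Now look at the reactant atom by atom. C6 bears a methyl group and is triply bonded to N1, which carries the formal positive charge. N2, joined to N1, carries the formal negative charge and is also bonded to C9. C9 bears a methoxymethyl group and the doubly bonded O3. The product carries no formal charge, and its five-membered ring is built from C9, N2, N1, C6 and O3.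

All barriers rest on electronic energies from B3LYP-D3(BJ)/def2-SVP; no structure was relaxed in a solvent model: each such model acts on the gas-phase geometries as they are; every barrier is taken from the reactant at its lowest located minimum. This step has a barrier of 7.1 kcal/mol in the gas phase and one of 8.7 kcal/mol in a conductor-like polarizable continuum model of acetonitrile, and the shift is +1.6 kcal/mol. Across the 134 steps counted in this class, the median shift of the barrier is +1.5 kcal/mol; eight of ten lie between +0.6 kcal/mol and +1.9 kcal/mol; this step is one of the counted; it lies within that span. As for a further step of this class, the barrier in the gas phase plus 1.5 kcal/mol serves as the estimate of the one in the conductor-like model of acetonitrile, the margin being 0.9 kcal/mol, the span's greatest distance from the median; what the margin covers is the shift's spread among the counted steps, not a model's error; with 0.9 kcal/mol of margin on 1.5 kcal/mol, eight cases of ten share the sign of the shift, while its size runs from +0.6 kcal/mol to +1.9 kcal/mol. Carried out on this step, the rule gives 7.1 kcal/mol plus 1.5 kcal/mol, that is 8.6 kcal/mol, beside 8.7 kcal/mol computed in the conductor-like model of acetonitrile, so that 0.1 kcal/mol lies between the two, inside the margin; had nothing been added, 1.6 kcal/mol would lie between the two.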